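At the reactant end of the path, the azimine and the alkene are two separate molecules that keep all their drawn bonds. The reaction as drawn is `C/[N:8]=[N+:5](\C)[N-:1]C.N#CC[CH:9]=[CH2:4]>>C[N:8]1[N:5](C)[N:1](C)[C@H:9](CC#N)[CH2:4]1`. The step drawn here, read from left to right, is a 1,3-dipolar cycloaddition of an azimine to an alkene.

The azimine `C/[N:8]=[N+:5](\C)[N-:1]C` is an open chain of three nitrogen atoms, N8, N5 and N1, and each of them carries one methyl group. The middle atom, N5, bears the formal positive charge and N1 bears the formal negative charge. N8 is joined to N5 by a drawn double bond, and N5 to N1 by a drawn single bond. The alkene `N#CC[CH:9]=[CH2:4]` has a terminal methylene carbon, C4, doubly bonded to C9, and C9 carries the cyanomethyl group. The cyano group is drawn alike on both sides of the reaction.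

Two bonds form, N8-C4 and N1-C9. They tie the two ends of the nitrogen chain to the two alkene carbons, so a ring of five atoms closes: N8, N5, N1, C9 and C4. In the product `C[N:8]1[N:5](C)[N:1](C)[C@H:9](CC#N)[CH2:4]1` the formal charges are gone. N8-N5 drops to a single bond, and C4-C9 drops to a single bond. Every ring nitrogen there has three single bonds, one of them to its methyl group. C4 is a ring methylene, and C9 is a ring carbon with the cyanomethyl group and one hydrogen. The transition state computed for this step is exo.

For the energies that come next, barriers are counted from the complex of the two partners; unless something else is named they are given in electronic energy, in the gas phase, at B3LYP-D3(BJ)/def2-SVP. For the bonds, the bond orders are of Wiberg's kind, in the IAO basis and the charges are IAO charges. The pairs to look at along the path are N8 with C4 and N1 with C9. At 24% of the stretch of the path in which the bonds change the electronic energy at B3LYP-D3(BJ)/def2-SVP in the gas phase is 7.6 kcal/mol above the complex of the two partners, with N8-C4 at 2.44 Å (bond order 0.13), N1-C9 at 2.46 Å (0.12).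

Where on the path does the transition state lie? In the calculation, the transition state lies at 53% of the stretch of the path in which the bonds change. Judged by how far the bond changes have come, the transition state is early.

How high does the path reach at that saddle point? The calculation gives a 12.3 kcal/mol barrier in electronic energy above the complex of the two partners at B3LYP-D3(BJ)/def2-SVP in the gas phase. Beside it stands a 14.8 kcal/mol barrier in electronic energy above the complex of the two partners at ωB97M-V/def2-TZVP//B3LYP-D3(BJ)/def2-SVP in the gas phase. The path runs in one stage.

Past the saddle point, the bonds to read are again N8-C4 and N1-C9. At 76% of the stretch of the path in which the bonds change the electronic energy at B3LYP-D3(BJ)/def2-SVP in the gas phase is 3.4 kcal/mol above the complex of the two partners, with N8-C4 at 1.77 Å (bond order 0.76), N1-C9 at 1.91 Å (0.69). At 76% of that stretch the path is not yet at its end: the energy there lies 31.6 kcal/mol above the minimum at the product end of the path. The step comes with a -28.2 kcal/mol reaction energy in electronic energy between the minima at the two ends of the path at B3LYP-D3(BJ)/def2-SVP in the gas phase.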